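`[H]/N=[CH:5]\[C:3](=C)/[CH:9]=[N:4]/[H]`

Student: How high is the barrier when the iminomethyl carbon C5 changes its place from C3 to N4 in `[H]/N=C\C(=C)/C=N/[H]`, and how does the saddle point look?

Tutor: Let us begin with what a forecaster could see, and what not. It had the two drawn structures, the list of bonds that change, the level and the medium. It had no number of the calculation. The labelled reaction is `[H]/N=[CH:5]\[C:3](=C)/[CH:9]=[N:4]/[H]>>[H]/N=[CH:5]\[NH:4][CH:9]=[C:3]=C`. In the reactant C3 carries three things: a methylene group, the imine carbon C5 and the imine carbon C9, which is doubly bonded to N4. In the product C5 is bonded to N4. So C5-N4 forms and C3-C5 breaks. C3-C9 rises to a double bond, and C9-N4 drops to a single bond. The reacting atoms C5, C3, C9 and N4 make a ring of four atoms at the saddle point.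

Now the reasoning from the structures alone. The forecaster pictured C5 bridging C3 and N4 over C9 in a single step. It reasoned that such a tight arrangement would be demanding in geometry, and that the lost conjugation would not come back at the transition state. The forecaster thought that the lone pair on N4 could begin to bond to C5 while C3-C5 stretches. It thought that the imine group on C5 could spread some charge, but it expected neither effect to bring the cost down by a great deal. The barrier was therefore expected to be high. The forecaster argued that the product would win an amidine unit but would pay for an allene, so the energy change was expected to be small and the transition state central. Both partial bonds were expected to be long, with C5-N4 guessed a shade shorter than C3-C5 since the lone pair should take hold of C5 early.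

Next comes the saddle point itself. The calculation gives 1.59 Å for C5-N4 and 1.85 Å for C3-C5 at the transition state. A word on terms: by bond order is meant the Wiberg bond order in the IAO basis, by charge the IAO charge, at B3LYP-D3(BJ)/def2-SVP on the data set's geometries. On how far each bond has changed: C5-N4 has made 66% of its change in bond order at the transition state, and C3-C5 has made 45% of its change in bond order. For the pair as a whole, on average the two forming and breaking bonds stand at 55% of their change in bond order. The calculation also gives a bond order of 1.31 for C3-C9 and a bond order of 1.53 for C9-N4.

Then the energies, with their convention: unless something else is named, an energy here is an electronic energy at B3LYP-D3/TZVP in the gas phase, and a barrier is counted from the reactant as the data set optimised it on its own. The RGD1 data set reports no path followed from this saddle point at a DFT level; it assigned the saddle point to this reaction with a trained classifier; the energies, at B3LYP-D3/TZVP, are the set's own, and the bond orders and charges are ours, at B3LYP-D3(BJ)/def2-SVP on the set's geometries. The calculation gives a 63.2 kcal/mol barrier in electronic energy at B3LYP-D3/TZVP in the gas phase (above the reactant as the data set optimised it on its own). Between the two sides it gives a 9.1 kcal/mol reaction energy in electronic energy at B3LYP-D3/TZVP in the gas phase (between the molecules of the two sides, each as the data set optimised it on its own). For the way back it gives a reverse barrier in electronic energy at B3LYP-D3/TZVP in the gas phase (above the product as the data set optimised it on its own) that comes to 54.1 kcal/mol.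

Now the verdicts, item by item. On the barrier: the blind forecast of 45.0 kcal/mol for the barrier in electronic energy at B3LYP-D3/TZVP in the gas phase (above the reactant as the data set optimised it on its own) lies 18.2 kcal/mol under the calculated value. On the forming bond: the blind forecast of 1.95 Å for C5-N4 at the transition state is 0.36 Å longer than the calculated value. On the breaking bond: the forecast of 2.05 Å for C3-C5 is 0.20 Å longer than the calculated value. On the position of the saddle point: the blind forecast that the transition state would be central holds: this is a central transition state.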